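`CCC(=O)c1ccc([C:1]#[N+:3][S-:7])cc1.Br[C:9]#[CH:5]>>CCC(=O)c1ccc(-[c:1]2[n:3][s:7][cH:5][c:9]2Br)cc1`

`CCC(=O)c1ccc([C:1]#[N+:3][S-:7])cc1.Cl[C:9]#[CH:5]>>CCC(=O)c1ccc(-[c:1]2[n:3][s:7][cH:5][c:9]2Cl)cc1`

As drawn, from left to right, either reaction is a 1,3-dipolar cycloaddition of a nitrile sulfide to an alkyne.

The single change between the two structures is the halogen on C9: a bromine atom in the bromo member, a chlorine atom in the chloro member. The nitrile sulfide is the same molecule in each reaction. A benzene ring carries a propanoyl group and, in the para position to it, the nitrile sulfide unit. In that unit the ring-bound carbon C1 is joined by a triple bond to N3, which bears a formal positive charge, and N3 is bonded to S7, which bears a formal negative charge. The other reactant is a terminal alkyne with a triple bond between C9 and C5; C9 carries the halogen and C5 carries a hydrogen. Two new bonds form in each reaction: C1-C9 and S7-C5. No bond is drawn as breaking. C1-N3 and C9-C5 are drawn as triple bonds in the reactants and as ring bonds in the products. The halogen stands directly on C9, an atom that gains a bond. Each product holds a five-membered isothiazole ring bearing the aryl group. Going round that ring, the atoms run C1, N3, S7, C5, C9; the halogen remains on C9, beside the aryl-bearing C1, and C5 retains its hydrogen. The propanoyl group is further off and is drawn alike on both sides of each reaction.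

A barrier means, for both members, the height above the separated molecules; which barrier is the lower is said only for gaps over 1.0 kcal/mol; the energies at both levels rest on the geometries optimised at B3LYP-D3(BJ)/def2-SVP; the barriers are given in electronic energy, in the gas phase.

The barriers at B3LYP/def2-SVP are 18.2 kcal/mol for the bromo member and 16.3 kcal/mol for the chloro member; the gap is 1.9 kcal/mol, and the lower barrier is the chloro member's.

The bromo member's barrier stands at 9.2 kcal/mol and the chloro member's at 8.6 kcal/mol at B3LYP-D3(BJ)/def2-SVP; at 0.6 kcal/mol apart the two are too close to call.

The change from B3LYP/def2-SVP to B3LYP-D3(BJ)/def2-SVP moves the bromo member's barrier by -9.0 kcal/mol and the chloro member's by -7.7 kcal/mol; the gap between the two, counted as the chloro member's barrier less the bromo member's, changes from -1.9 kcal/mol to -0.6 kcal/mol, by 1.3 kcal/mol.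

Taking the counted pairs of the class together, 312 pairs of 247 reactions, the median size of a barrier's move is 7.7 kcal/mol, that of a gap's move 0.3 kcal/mol; 0.8 kcal/mol or less is the move of eight gaps in ten; among the 111 pairs with a called gap at B3LYP/def2-SVP the order is the same at B3LYP-D3(BJ)/def2-SVP for 79, the other way round for 5 and too close to call for 27; this pair is among those counted.

As for a further pair of this class, the gap at B3LYP-D3(BJ)/def2-SVP is estimated as the gap at B3LYP/def2-SVP, plus or minus 0.8 kcal/mol in eight cases of ten; a single barrier is another matter: its median move, 7.7 kcal/mol, is at least twice the gap's, 0.3 kcal/mol; none of these numbers says how accurate either level is.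

Here the gap moves by 1.3 kcal/mol, which is beyond the allowance of 0.8 kcal/mol; the order of the two is called at B3LYP/def2-SVP and too close to call at B3LYP-D3(BJ)/def2-SVP.

How often such an estimate holds was counted on some computed cases of the class; for further cases it may hold less often.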